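Which of the two ways in which `[CH:7]#[N+:5][CH2-:9]` can add across the carbon-carbon double bond of `CC(=O)O[CH:8]=[C:6](C)C` has the lower barrier, and how far apart do the two barriers lie?

Both paths begin with the same two molecules. One partner is a chain of three heavy atoms: C7, a carbon with one hydrogen, is triply bonded to N5, and N5 is joined to the methylene end C9. The drawing puts a positive charge on N5 and a negative charge on C9. The other partner carries the double bond C8-C6. C8 holds one hydrogen and the oxygen of the acetate group, while C6 holds two methyl groups and no hydrogen. Both paths join the two ends of the chain, C7 and C9, to the two carbons of that double bond, so two new carbon-carbon bonds form on each. On each path C8-C6 drops to a single bond and the formal charges are gone from the product. Each product carries a five-membered ring of four carbons and one nitrogen, with a carbon-nitrogen double bond in it.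

The paths part over which end meets which carbon. On path 1, C7-C8 and C9-C6 form, as in `[CH:7]#[N+:5][CH2-:9].CC(=O)O[CH:8]=[C:6](C)C>>CC(=O)O[C@H:8]1[CH:7]=[N:5][CH2:9][C:6]1(C)C`. The ring of this product runs from C8 to C7, on to N5 and C9, then through C6 back to C8. On path 2, C7-C6 and C9-C8 form, as in `[CH:7]#[N+:5][CH2-:9].CC(=O)O[CH:8]=[C:6](C)C>>CC(=O)O[C@@H:8]1[CH2:9][N:5]=[CH:7][C:6]1(C)C`. Here C8 stands next to the methylene carbon C9, and C6 stands next to C7. On either path C6 ends up with four carbon neighbours, so the two paths differ in which end of the chain becomes that neighbour.

Three questions stay open. How long are the forming bonds at each transition state, and has one of them come further than the other? How high is each barrier? And what sets the two transition states apart?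

Take path 1, with C7 approaching C8 and C9 approaching C6. The optimised structure has C7-C8 at 2.38 Å and C9-C6 at 2.44 Å at the transition state of path 1. Which of the two new bonds has come further? By bond order is meant the Wiberg bond order in the IAO basis, at B3LYP-D3(BJ)/def2-SVP. On that count, at the transition state of path 1, C7-C8 and C9-C6 are about equally far along.

Now the other pairing, with C7 approaching C6 and C9 approaching C8. The calculation places C7-C6 at 2.37 Å and C9-C8 at 2.44 Å at the transition state of path 2. The same question applies here, and C7-C6 and C9-C8 are about equally far along at the transition state of path 2. Where do the two saddle points stand along their paths? The transition state is early in both paths.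

Now the energies. The level is ωB97M-V/def2-TZVP//B3LYP-D3(BJ)/def2-SVP in the gas phase and the energies are given in electronic energy, unless something else is named; a barrier is counted from the separated molecules. How high is each barrier? Side by side, the barrier in electronic energy above the separated molecules at ωB97M-V/def2-TZVP//B3LYP-D3(BJ)/def2-SVP in the gas phase on path 1, 11.5 kcal/mol, and that on path 2, 10.6 kcal/mol, are about the same. The barrier in electronic energy above the separated molecules at ωB97M-V/def2-TZVP//B3LYP-D3(BJ)/def2-SVP in the gas phase of path 2 and that of path 1 lie 0.9 kcal/mol apart, which counts as about the same. For the question set at the start, path 2 and path 1 lie too close to name a winner.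

What sets the transition states apart? The two distances of each pair can be set side by side. C9-C6 at the transition state of path 1, 2.44 Å, is longer than C7-C8, 2.38 Å. On the other path, C7-C6 at the transition state of path 2, 2.37 Å, is shorter than C9-C8, 2.44 Å. As for the progress of the bonds, the two paths are about the same in the mean share of their change in bond order that the two forming bonds have made and the synchronicity, all at the transition state.

The products differ in the neighbours of C8, which is C7 in one ring and C9 in the other. How do the two reaction energies compare? The reaction energy in electronic energy between the separate, relaxed molecules of the two sides at ωB97M-V/def2-TZVP//B3LYP-D3(BJ)/def2-SVP in the gas phase on path 2, -75.8 kcal/mol, is lower than that on path 1, -74.1 kcal/mol.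

The two barriers can also be read at the level of the geometries. The barrier in electronic energy above the separated molecules at B3LYP-D3(BJ)/def2-SVP in the gas phase on path 1, 8.8 kcal/mol, and that on path 2, 8.0 kcal/mol, are about the same.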